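On seeing the reactant `[H]/[O+]=[C-:6]/[C:4](=[CH:9]\[NH2:5])[CH2:3]C` and the product `C[CH2:3][CH:9]([C:4]#[C:6]O)[NH2:5]`, the forecaster thought of a shift of the ethyl group from one carbon to its neighbour. The drawn structures set the frame. C3 is the methylene carbon of the ethyl group. In the reactant it is bonded to C4, and C4 carries the carbon C6 with its hydroxyl oxygen on one side and the carbon C9 with the amino nitrogen N5 on the other. In the product C3 stands on C9. The bond C3-C4 breaks and the bond C9-C3 forms, while C6 and C4 are drawn with a triple bond in the product, and the double bonds drawn from C4 to C9 and from C6 to its oxygen become single.

The forecaster pictured the migrating carbon bridging C4 and C9 with partial bonds to both. It reasoned that the amino group would give no help to the receiving carbon, and that this carbon would have to change from planar to tetrahedral. The forecaster argued that the migrating group would find no empty orbital next to it until the triple bond began to form, so that the shift should be costly. Against this the forecaster assumed that turning a charge-separated species into a closed-shell alkyne would release energy. From these two considerations the forecaster inferred its value for the barrier. For the geometry the forecaster reasoned that the bridge should be close to symmetric, and that the forming bond should be somewhat longer than the breaking one. The transition state was expected to lie at the centre of the path.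

Now the calculation. The three atoms C3, C4 and C9 form a ring at the saddle point, and the bond from C4 to C6 lies outside it. The path runs in one stage. The saddle point carries a single imaginary frequency of 598i cm-1. The breaking bond starts as C3-C4 measuring 1.52 Å at the reactant end of the path, and the optimised saddle point has C3-C4 measuring 1.89 Å at the transition state. The forecast of 1.95 Å for C3-C4 was 0.06 Å too long, which counts as a hit. The other leg of the ring is C9-C3 measuring 1.99 Å, on its way to C9-C3 measuring 1.55 Å at the product end of the path. For this distance, the blind forecast of 2.15 Å for C9-C3 at the transition state was 0.16 Å too long.

How far have the two bonds come? A word on the measures is needed: the bond orders are of Wiberg's kind, in the IAO basis and the charges are IAO charges, at B3LYP-D3(BJ)/def2-SVP. The bridge shows C9-C3 with a bond order of 0.45 at the transition state and C3-C4 with a bond order of 0.43. Around it stand C6-C4 with a bond order of 1.98, C9-C4 with a bond order of 1.21 and C9-N5 with a bond order of 1.23. In terms of progress, C9-C3 has made 46% of its change in bond order, and C3-C4 has made 58% of its change in bond order. On average the two forming and breaking bonds stand at 52% of their change in bond order. On the place of the saddle point along the path, the blind forecast that the transition state would be central holds: this is a central transition state.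

The charges on the three ring atoms can be followed from the reactant to the saddle point. The migrating carbon has -0.24 e on C3 at the reactant end of the path and -0.22 e on C3 at the transition state. The carbon that it leaves has -0.12 e on C4 at the reactant end of the path and -0.14 e on C4 at the transition state. The receiving carbon has 0.06 e on C9 at the reactant end of the path and 0.07 e on C9 at the transition state.

The energies remain, and their convention comes with them: what follows is electronic energy at ωB97M-V/def2-TZVP on geometries from B3LYP-D3(BJ)/def2-SVP in the gas phase wherever nothing else is named, with each barrier counted from the minimum at the reactant end of the path. Between reactant and product the computed path has a reaction energy of 0.5 kcal/mol in electronic energy between the minima at the two ends of the path at ωB97M-V/def2-TZVP//B3LYP-D3(BJ)/def2-SVP in the gas phase. The geometry level itself yields a barrier of 58.2 kcal/mol in electronic energy above the minimum at the reactant end of the path at B3LYP-D3(BJ)/def2-SVP in the gas phase. A second functional leads to a barrier of 56.3 kcal/mol in electronic energy above the minimum at the reactant end of the path at M06-2X/def2-TZVP//B3LYP-D3(BJ)/def2-SVP in the gas phase. The climb to the three-membered bridge comes out as a barrier of 58.0 kcal/mol in electronic energy above the minimum at the reactant end of the path at ωB97M-V/def2-TZVP//B3LYP-D3(BJ)/def2-SVP in the gas phase. The blind forecast of 32.0 kcal/mol for the barrier in electronic energy above the minimum at the reactant end of the path at ωB97M-V/def2-TZVP//B3LYP-D3(BJ)/def2-SVP in the gas phase was 26.0 kcal/mol too low.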